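`COC[N:7]=[N+:8]=[N-:2].C[C:1](C)=[CH:5]CC#N`

Five atoms make up the ring in which the bonds change: N7, N8 and N2 of the azide, and C5 and C1 of the alkene. The reaction as drawn is `COC[N:7]=[N+:8]=[N-:2].C[C:1](C)=[CH:5]CC#N>>COC[N:7]1[N:8]=[N:2][C@H:5](CC#N)[C:1]1(C)C`. As drawn, from left to right, this step is a 1,3-dipolar cycloaddition of an azide to an alkene.

The azide `COC[N:7]=[N+:8]=[N-:2]` is a chain of three nitrogen atoms. N7 carries the methoxymethyl group and is joined to the central N8, which bears the formal positive charge; N2 stands at the open end of the chain and bears the formal negative charge. The alkene `C[C:1](C)=[CH:5]CC#N` has its double bond between C1 and C5. C1 carries two methyl groups and no hydrogen; C5 carries one hydrogen and the cyanomethyl group, in which a methylene link joins the cyano group to C5. The product `COC[N:7]1[N:8]=[N:2][C@H:5](CC#N)[C:1]1(C)C` contains a five-membered ring: N7 is bonded to N8, N8 to N2 by a double bond, N2 to C5, C5 to C1, and C1 back to N7. N7 keeps the methoxymethyl group, C1 both methyl groups and C5 the cyanomethyl group, and C5 is drawn as a stereocentre. Two bonds form, N7-C1 and N2-C5. C1-C5 drops to a single bond, and N7-N8 drops to a single bond as well. The product is drawn with no formal charges.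

Unless something else is named, barriers are counted from the complex of the two partners and given in electronic energy, in the gas phase, at B3LYP-D3(BJ)/def2-SVP. Bond orders are Wiberg bond orders in the IAO basis.

The pairs of atoms to look at along the path are N7 with C1 and N2 with C5. How far apart do these pairs stand at a point on the climb, and what is the energy there? At 27% of the stretch of the path in which the bonds change, the electronic energy at B3LYP-D3(BJ)/def2-SVP in the gas phase is 17.3 kcal/mol above the complex of the two partners, with N7-C1 at 2.34 Å (bond order 0.16), N2-C5 at 2.31 Å (0.20).

Where does the transition state lie? 40% of the stretch of the path in which the bonds change lies before the transition state.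

How high does it stand? The calculation arrives at a barrier that comes to 18.7 kcal/mol above the complex of the two partners, in electronic energy at B3LYP-D3(BJ)/def2-SVP in the gas phase. Beside it stands a barrier that comes to 23.4 kcal/mol above the complex of the two partners, in electronic energy at ωB97M-V/def2-TZVP//B3LYP-D3(BJ)/def2-SVP in the gas phase.

How far have the two forming bonds changed at the transition state? At the transition state the two forming bonds stand, on average, at 32% of their change in bond order; under 40% counts as early and over 60% as late, so it is early; the per cent of the stretch measures something else, the place on the way. The path runs in one stage.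

The bonds to look at now are N7-C1 and N2-C5. At 77% of the stretch of the path in which the bonds change, the electronic energy at B3LYP-D3(BJ)/def2-SVP in the gas phase is 3.2 kcal/mol above the complex of the two partners, with N7-C1 at 1.87 Å (bond order 0.67), N2-C5 at 1.74 Å (0.81). From the point at 77% of that stretch the energy has 27.8 kcal/mol yet to fall to the minimum at the product end of the path. The calculation yields a reaction energy that comes to -24.6 kcal/mol between the minima at the two ends of the path, in electronic energy at B3LYP-D3(BJ)/def2-SVP in the gas phase.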